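Student: How does the barrier of this rearrangement move when the same structures are put through other levels of theory?

Tutor: Let us begin with the drawing, `[H]/N=[C:2](/CO)[CH2:9]/[C-:8]=[O+:7]\[H]>>[H]/N=[C:2](/CO)[C:8]([OH:7])=[CH2:9]`. In the reactant `[H]/N=[C:2](/CO)[CH2:9]/[C-:8]=[O+:7]\[H]`, C2 is the imine carbon: it carries the nitrogen with its hydrogen, a hydroxymethyl group, and the methylene carbon C9. C9 in turn is joined to C8, which is drawn with a negative formal charge and a double bond to the protonated oxygen O7, drawn positive. In the product `[H]/N=[C:2](/CO)[C:8](=[CH2:9])[OH:7]`, the imine carbon is attached to C8, O7 has become a plain hydroxyl group, and C9 is a terminal methylene end.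

What has to happen, then? C8-C2 forms and C2-C9 breaks. In the drawing, C8-O7 drops to a single bond, and C8-C9 rises to a double bond. The imine carbon with its groups moves over from one carbon to its neighbour. At the saddle point the reacting atoms C2, C8 and C9 form a ring of three atoms.

Now the open questions. How high is the climb to that saddle point? What does the number become when other levels are applied as single points? To speak of energies we need a convention: what follows is electronic energy at B3LYP-D3(BJ)/def2-SVP in the gas phase wherever nothing else is named, with each barrier counted from the minimum at the reactant end of the path.

The saddle point and both minima were optimised at B3LYP-D3(BJ)/def2-SVP, and for the climb itself, with the saddle point and the minima on both sides kept as optimised at B3LYP-D3(BJ)/def2-SVP, the barrier in electronic energy above the minimum at the reactant end of the path in the gas phase comes to 17.0 kcal/mol at B3LYP-D3(BJ)/def2-SVP, 17.1 kcal/mol at B3LYP/def2-SVP and 17.1 kcal/mol at M06-2X/def2-TZVP.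

What does the dispersion term do here? According to the computed values, at B3LYP-D3(BJ)/def2-SVP, in electronic energy, the D3(BJ) dispersion term moves the barrier, counted from the minimum at the reactant end of the path, by 0.1 kcal/mol, which counts as about the same.

And the step to the remaining level? There, in electronic energy in the gas phase, the change from B3LYP-D3(BJ)/def2-SVP to M06-2X/def2-TZVP//B3LYP-D3(BJ)/def2-SVP moves the barrier, counted from the minimum at the reactant end of the path, by 0.0 kcal/mol, which counts as about the same.

Where does the path end? At the geometry's own level the calculation finds a -48.3 kcal/mol reaction energy in electronic energy between the minima at the two ends of the path at B3LYP-D3(BJ)/def2-SVP in the gas phase.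

Next to it stands a -48.1 kcal/mol reaction energy in electronic energy between the minima at the two ends of the path at B3LYP/def2-SVP//B3LYP-D3(BJ)/def2-SVP in the gas phase.

The third value is a -47.9 kcal/mol reaction energy in electronic energy between the minima at the two ends of the path at M06-2X/def2-TZVP//B3LYP-D3(BJ)/def2-SVP in the gas phase.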